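The forecaster saw the drawn reactant `[H]/N=[CH:6]\[C:3](=C)[C:4](O)=[C:1](C)C`, the drawn product `[H]/N=[CH:6]\[C:1](C)(C)[C:4](O)=[C:3]=C`, the list of bonds that change, and the method to be used. It saw no geometry of the saddle point, no energy and no bond order.

The drawings themselves say this. In the reactant the iminomethyl carbon C6 is bonded to C3, which also bears a methylene group. C4 carries the hydroxyl group and is doubly bonded to C1, the carbon with two methyl groups. In the product C6 stands on C1, which has four carbon neighbours, and C3 is the middle carbon of an allene. Between the two drawings C1-C6 forms and C3-C6 breaks. C4-C1 drops to a single bond, and C4-C3 rises to a double bond. The reacting atoms C1, C4, C3 and C6 make a ring of four.

The forecaster reasoned that this is a shift of a carbon group over a three-carbon frame, and that the imine group would offer no help to the ring of reacting atoms. It judged that such shifts should be costly. The forecaster pictured a saddle point in which C6 would bridge C1 and C3, with both bonds expected to be stretched and partial. The two methyl groups on C1 were expected to add to the cost of the new bond. The forecaster thought that the hydroxyl group on C4 could support positive character at C1 and C3 (probably a mistake, since a donor on the middle carbon of an allyl unit does little to stabilise positive charge at its ends), and that the imine could take up negative charge on C6. It argued that this polar character should take something off the barrier. The forecaster assumed that the product would lie above the reactant. From this the forecaster concluded that the transition state should be central, and that C1-C6 should be a touch longer than C3-C6 there.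

The geometry comes first. The calculation places C6 between its two partners, with 2.04 Å for C1-C6 and 2.04 Å for C3-C6 at the transition state. For the bond orders a convention is needed: the charges are IAO charges and the bond orders are of Wiberg's kind, in the IAO basis, at B3LYP-D3(BJ)/def2-SVP on the data set's geometries. The calculation gives C1-C6 with a bond order of 0.38 at the transition state and C3-C6 with a bond order of 0.39. The two bonds of the carbon frame appear as C4-C3 with a bond order of 1.18 and C4-C1 with a bond order of 1.21. On how far each has come: C1-C6 has made 38% of its change in bond order, and C3-C6 has made 63% of its change in bond order. For the pair, the two forming and breaking bonds have made 51% of their change in bond order on average. The charges that the calculation gives are 0.10 e on C6, -0.18 e on C3 and -0.04 e on C1. On these charges, the forecaster's guess of positive character at C1 and C3 and negative charge on C6 does not hold.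

The energies follow, and their convention is this: barriers are counted from the reactant as the data set optimised it on its own; unless something else is named they are given in electronic energy, in the gas phase, at B3LYP-D3/TZVP. The saddle point and the energies, at B3LYP-D3/TZVP, come from the RGD1 data set, which assigned the saddle point to this reaction with a trained classifier and reports no path followed from it at a DFT level; ours, on the data set's geometries, are the bond orders and charges, at B3LYP-D3(BJ)/def2-SVP. The calculation gives a barrier in electronic energy at B3LYP-D3/TZVP in the gas phase (above the reactant as the data set optimised it on its own) that comes to 81.0 kcal/mol. Between the two sides it gives an 18.2 kcal/mol reaction energy in electronic energy at B3LYP-D3/TZVP in the gas phase (between the molecules of the two sides, each as the data set optimised it on its own). For the back reaction it gives a 62.8 kcal/mol reverse barrier in electronic energy at B3LYP-D3/TZVP in the gas phase (above the product as the data set optimised it on its own).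

The verdicts come item by item. On the forming bond: the blind forecast of 2.18 Å for C1-C6 at the transition state came out 0.14 Å too long, which counts as a hit. On the breaking bond: the forecast of 2.08 Å for C3-C6 came out 0.04 Å too long, which counts as a hit. On the position of the saddle point: the blind forecast that the transition state would be central holds: the saddle point is central. On the barrier: the blind forecast of 49.0 kcal/mol for the barrier in electronic energy at B3LYP-D3/TZVP in the gas phase (above the reactant as the data set optimised it on its own) came out 32.0 kcal/mol too low.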